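I start where the forecaster started. It could see the structures, the bonds that change, the level and the medium. It could see no number of the calculation. I take the same view and read the drawing.

The reaction as drawn is `[H]/N=[CH:1]/[O:9][C:8](=C)C>>C=[CH:8]C.N=[C:1]=[O:9]`.

I go atom by atom. C1 carries H1 and a nitrogen through a double bond. C1 is also bonded to O9. O9 is bonded to C8. C8 carries a methyl group and a methylene end through its double bond. Now the changes. C8-H1 forms. C1-H1 breaks. C8-O9 breaks. C1-O9 rises to a double bond. That makes two bonds broken and one bond formed. At the transition state the reacting atoms form a ring of four atoms. That is all the drawing gives me.

Now the forecaster's line of thought, in short. The forecaster reasoned that this four-center transfer would be costly because H1 would have to cross a tight ring with poor overlap. It thought that conjugation with the adjacent double bond would strengthen the breaking C8-O9 bond. The forecaster argued that the developing C1-O9 double bond would provide a strong driving force. It assumed that the methyl group on C8 would give mild help as the oxygen departed. The forecaster judged that these terms would balance at a barrier like those of other four-membered eliminations. On the geometry, the forecaster pictured a fairly synchronous transition state. It expected H1 to stand in mid-transfer, with C8-H1 stretched beyond its final length. It expected C8-O9 to be substantially broken, to give the hydrogen room to reach C8. The forecaster concluded that the transition state would lie centrally along the path.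

I turn to the calculation. Energies are given in electronic energy at ωB97M-V/def2-TZVP//B3LYP-D3(BJ)/def2-SVP in the gas phase, unless something else is named, and a barrier is counted from the minimum at the reactant end of the path.

How high is the climb? The calculation gives a barrier of 85.2 kcal/mol in electronic energy above the minimum at the reactant end of the path at ωB97M-V/def2-TZVP//B3LYP-D3(BJ)/def2-SVP in the gas phase. The blind forecast of 60.0 kcal/mol for the barrier in electronic energy above the minimum at the reactant end of the path at ωB97M-V/def2-TZVP//B3LYP-D3(BJ)/def2-SVP in the gas phase was 25.2 kcal/mol too low. The step as a whole comes with a reaction energy of -11.9 kcal/mol in electronic energy between the minima at the two ends of the path at ωB97M-V/def2-TZVP//B3LYP-D3(BJ)/def2-SVP in the gas phase.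

I go to the saddle point and take the bond that forms. The optimised structure has a C8-H1 distance of 1.48 Å at the transition state. The forecast of 1.40 Å for C8-H1 was 0.08 Å too short, which counts as a hit. The product side carries a C8-H1 distance of 1.10 Å at the product end of the path.

Now the bond that H1 leaves. I find a C1-H1 distance of 1.11 Å at the reactant end of the path and then a C1-H1 distance of 1.27 Å at the transition state. C8-H1 at the transition state, 1.48 Å, is longer than C1-H1, 1.27 Å.

Next I turn to the carbon-oxygen bond that breaks. The path takes it from a C8-O9 distance of 1.38 Å at the reactant end of the path to a C8-O9 distance of 1.95 Å at the transition state. The forecast of 1.95 Å for C8-O9 was exactly right, which counts as a hit.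

Lengths are settled. How far has each bond come? Charges are IAO charges and bond orders are Wiberg bond orders in the IAO basis, at B3LYP-D3(BJ)/def2-SVP. At the saddle point I read C8-H1 with a bond order of 0.32 at the transition state and C1-H1 with a bond order of 0.52. The two carbon-oxygen contacts stand at C8-O9 with a bond order of 0.32 and C1-O9 with a bond order of 1.37. The bond order of C8-O9 at the transition state, 0.32, is smaller than that of C1-H1, 0.52.

Where does the charge sit? On the oxygen I find O9 with a charge of -0.29 e at the reactant end of the path and then O9 with a charge of -0.46 e at the transition state. On the carbon that keeps it I find C1 with a charge of 0.22 e at the reactant end of the path and then C1 with a charge of 0.36 e at the transition state. The moving hydrogen comes as H1 with a charge of 0.10 e at the reactant end of the path and then H1 with a charge of 0.06 e at the transition state.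

Now I put the bonds on one scale. C8-H1 has made 34% of its change in bond order. C1-H1 has made 42% of its change in bond order. C8-O9 has made 69% of its change in bond order. At the transition state, C8-O9 is further along than C8-H1, and C8-O9 is further along than C1-H1 at the transition state. On this scale the transition state is less synchronous than the forecaster pictured.

One question remains, the look of the saddle point. Along the path the bonds change in one stage. On average the three forming and breaking bonds stand at 48% of their change in bond order at the transition state. The blind forecast that the transition state would be central holds: this is a central transition state.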